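One bond has to break and one has to form in `C[N+:9](=[CH2:6])[CH-:1][C:7](C1OCCO1)=[C:10](C)[CH3:3]>>C[N:9]([CH3:6])/[CH:1]=[C:7](/C1OCCO1)[C:10](C)=[CH2:3]`: H3-C3 breaks and H3-C6 forms. As drawn, from left to right, this step is a [1,6] shift of hydrogen from a methyl group, cis to the dipole on the far carbon of the vinyl group, to the methylene end of a vinyl azomethine ylide, giving an N-methyl-1-aminodiene. The hydrogen H3 starts on C3, a methyl carbon attached to C10, and ends on C6, the methylene carbon attached to N9. The atoms C3, C10, C7, C1, N9 and C6 make up the chain between those two ends. In the reactant `[CH2:6]=[N+:9](C)[CH-:1][C:7](=[C:10](C)[CH3:3])C1OCCO1`, N9 carries a formal positive charge and C1 a formal negative charge; the product `[CH2:3]=[C:10](C)/[C:7](=[CH:1]\[N:9](C)[CH3:6])C1OCCO1` carries neither. Along the way C3-C10 rises to a double bond, C7-C1 rises to a double bond, C10-C7 drops to a single bond and N9-C6 drops to a single bond.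

How high is the saddle point that separates these two structures? How far does that height depend on the kind of energy quoted, and how far on the level of theory? Every value in this discussion belongs to one and the same saddle point, and each is tied to what it counts.

Throughout, energies are given in electronic energy at ωB97M-V/def2-TZVP//B3LYP-D3(BJ)/def2-SVP in the gas phase and a barrier is counted from the reactant at its lowest located minimum, unless something else is named. For this step the calculation finds a 6.7 kcal/mol barrier above the reactant at its lowest located minimum, in electronic energy at ωB97M-V/def2-TZVP//B3LYP-D3(BJ)/def2-SVP in the gas phase.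

Zero-point energy is the vibrational energy that a molecule retains even in its lowest vibrational state. Including that term gives a 4.9 kcal/mol barrier above the reactant at its lowest located minimum, in electronic energy with zero-point energy at ωB97M-V/def2-TZVP//B3LYP-D3(BJ)/def2-SVP in the gas phase. Going from electronic energy to electronic energy with zero-point energy at B3LYP-D3(BJ)/def2-SVP in the gas phase lowers the barrier, counted from the reactant at its lowest located minimum, by 1.8 kcal/mol. Enthalpy is the next kind of energy, with a 4.3 kcal/mol barrier above the reactant at its lowest located minimum, in enthalpy at ωB97M-V/def2-TZVP//B3LYP-D3(BJ)/def2-SVP in the gas phase. Going from electronic energy to enthalpy at B3LYP-D3(BJ)/def2-SVP in the gas phase lowers the barrier, counted from the reactant at its lowest located minimum, by 2.4 kcal/mol. Free energy comes next, with a 5.5 kcal/mol barrier above the reactant at its lowest located minimum, in free energy (harmonic, 1 atm) at ωB97M-V/def2-TZVP//B3LYP-D3(BJ)/def2-SVP in the gas phase. Going from electronic energy to free energy (harmonic, 1 atm) at B3LYP-D3(BJ)/def2-SVP in the gas phase lowers the barrier, counted from the reactant at its lowest located minimum, by 1.2 kcal/mol. Treating the low modes after Grimme gives a 5.5 kcal/mol barrier above the reactant at its lowest located minimum, in free energy (low modes after Grimme, 1 atm) at ωB97M-V/def2-TZVP//B3LYP-D3(BJ)/def2-SVP in the gas phase. Going from electronic energy to free energy (low modes after Grimme, 1 atm) at B3LYP-D3(BJ)/def2-SVP in the gas phase lowers the barrier, counted from the reactant at its lowest located minimum, by 1.2 kcal/mol. Changing the standard state brings a 5.5 kcal/mol barrier above the reactant at its lowest located minimum, in free energy (harmonic, 1 M) at ωB97M-V/def2-TZVP//B3LYP-D3(BJ)/def2-SVP in the gas phase. Its counterpart with the Grimme treatment of the low modes is a 5.5 kcal/mol barrier above the reactant at its lowest located minimum, in free energy (low modes after Grimme, 1 M) at ωB97M-V/def2-TZVP//B3LYP-D3(BJ)/def2-SVP in the gas phase.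

The same geometries can also be taken to other levels of theory, and the bare electronic energy is the quantity to compare. Side by side, the barrier in electronic energy above the reactant at its lowest located minimum in the gas phase, always with the saddle point and the minima on both sides as optimised at B3LYP-D3(BJ)/def2-SVP, comes to 3.4 kcal/mol at B3LYP-D3(BJ)/def2-SVP, 2.5 kcal/mol at B3LYP/6-31G(d), 4.0 kcal/mol at ωB97X-D/def2-SVP, 5.9 kcal/mol at ωB97X-D/def2-TZVP and 6.7 kcal/mol at ωB97M-V/def2-TZVP. Each single-point level can then be set against the level of the geometry itself. In the first comparison, with B3LYP-D3(BJ)/def2-SVP as the reference, B3LYP/6-31G(d)//B3LYP-D3(BJ)/def2-SVP moves the barrier, counted from the reactant at its lowest located minimum, by no more than 0.9 kcal/mol, in electronic energy in the gas phase: the two values count as about the same. In the second, with B3LYP-D3(BJ)/def2-SVP as the reference, ωB97X-D/def2-SVP//B3LYP-D3(BJ)/def2-SVP moves the barrier, counted from the reactant at its lowest located minimum, by no more than 0.6 kcal/mol, in electronic energy in the gas phase: the two values count as about the same. In the third, with B3LYP-D3(BJ)/def2-SVP as the reference, ωB97X-D/def2-TZVP//B3LYP-D3(BJ)/def2-SVP gives a barrier, counted from the reactant at its lowest located minimum, that is 2.5 kcal/mol higher, in electronic energy in the gas phase.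

The path ends with a reaction energy that comes to -23.4 kcal/mol between the minima at the two ends of the path, in electronic energy at B3LYP-D3(BJ)/def2-SVP in the gas phase. The step shows a reaction energy that comes to -26.8 kcal/mol between the minima at the two ends of the path, in electronic energy at ωB97M-V/def2-TZVP//B3LYP-D3(BJ)/def2-SVP in the gas phase.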